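A: Start with the nitro member as drawn: `O=[N+]([O-])[c:5]1[c:8]([O:9][CH2:7][CH:4]=[CH2:3])cc[cH:11][cH:2]1>>O=[N+]([O-])[C@:5]1([CH2:3][CH:4]=[CH2:7])[C:8](=[O:9])C=C[CH:11]=[CH:2]1`. The ring carbon C8 carries O9, and O9 carries the allyl chain through C7. C5 stands next to C8 in the ring and bears the nitro group.

B: And the second member?

A: It is `[CH2:3]=[CH:4][CH2:7][O:9][c:8]1cc[cH:11][cH:2][c:5]1COC(C)=O`: the same allyl ether, with an acetoxymethyl group on C5 where the nitro group stood.

B: Which bonds change, and where does that leave the group?

A: C5-C3 forms and O9-C7 breaks in the same step, while C8-O9 and C4-C7 rise to double bonds, C3-C4 drops to a single bond and the ring loses its aromaticity. The one change therefore sits on an atom that gains a bond.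

B: How high is the barrier in each member?

A: Energies are given in electronic energy at ωB97M-V/def2-TZVP//B3LYP-D3(BJ)/def2-SVP in the gas phase, unless something else is named, and a barrier is counted from the reactant at its lowest located minimum. In the calculation, from the nitro member to the acetoxymethyl member the barrier in electronic energy above the reactant at its lowest located minimum at ωB97M-V/def2-TZVP//B3LYP-D3(BJ)/def2-SVP in the gas phase goes up by 1.1 kcal/mol, from 39.0 kcal/mol to 40.1 kcal/mol.

B: Now the two transition states. Charges are IAO charges and bond orders are Wiberg bond orders in the IAO basis, at B3LYP-D3(BJ)/def2-SVP. The group stands on C5. Which has come further in each member, C5-C3 or O9-C7?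

A: At the transition state of the nitro member, O9-C7 is further along than C5-C3, and at the transition state of the acetoxymethyl member, C5-C3 is less advanced than O9-C7. As for the position on the path, the transition state is central in both members.

B: What about the progress of each bond, and the allyl carbons?

A: The two members are about the same in the share of its change in bond order that C5-C3 has made, the share of its change in bond order that O9-C7 has made, the charge on C7 and the charge on C3, all at the transition state.

B: Where does the step end?

A: For the two products, the reaction energy in electronic energy between the separate, relaxed molecules of the two sides at ωB97M-V/def2-TZVP//B3LYP-D3(BJ)/def2-SVP in the gas phase for the nitro member, 8.0 kcal/mol, is lower than that for the acetoxymethyl member, 9.3 kcal/mol.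

B: And the barrier at the level of the geometries?

A: There, the barrier in electronic energy above the reactant at its lowest located minimum at B3LYP-D3(BJ)/def2-SVP in the gas phase for the nitro member, 33.6 kcal/mol, and that for the acetoxymethyl member, 33.6 kcal/mol, are about the same.

B: What charge does the carbon bearing the group carry at the saddle point?

A: The calculation has C5 with a charge of 0.00 e at the transition state of the nitro member, beside C5 with a charge of -0.02 e at the transition state of the acetoxymethyl member.

B: And the oxygen that is leaving C7?

A: For O9, the charge on O9 at the transition state of the acetoxymethyl member, -0.46 e, is more negative than that at the transition state of the nitro member, -0.42 e.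

B: Does the charge on O9 go along with the barrier here?

A: In this pair the lower barrier in electronic energy above the reactant at its lowest located minimum at ωB97M-V/def2-TZVP//B3LYP-D3(BJ)/def2-SVP in the gas phase goes with the less negative charge on O9 at the transition state.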